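`C/[N:8]=[N+:6](\C)[N-:2]c1ccccc1.CO[C:9]#[CH:1]`

Five atoms make up the ring in which the bonds change: the three nitrogens N2, N6 and N8 from one molecule, and the two alkyne carbons C9 and C1 from the other. The step as drawn is `C/[N:8]=[N+:6](\C)[N-:2]c1ccccc1.CO[C:9]#[CH:1]>>CO[C:9]1=[CH:1][N:2](c2ccccc2)[N:6](C)[N:8]1C`. As drawn, from left to right, this step is a 1,3-dipolar cycloaddition of an azimine to an alkyne.

Read the left side atom by atom. In `C/[N:8]=[N+:6](\C)[N-:2]c1ccccc1` the nitrogen chain runs N8, N6, N2. N8 carries a methyl group and is double-bonded to N6. N6 carries a second methyl group and the formal plus charge, and N2 carries the phenyl group and the formal minus charge. In `[CH:1]#[C:9]OC` C9 carries the methoxy group, C1 carries the one hydrogen, and a triple bond joins the two. On the right, in `CO[C:9]1=[CH:1][N:2](c2ccccc2)[N:6](C)[N:8]1C`, all five atoms sit in one ring. Two bonds form, N8-C9 and N2-C1, joining the two ends of the nitrogen chain to the two ends of the alkyne. N8-N6 drops to a single bond, and C9-C1 ends as the ring's double bond. The methoxy group stays on C9, and the phenyl group stays on N2.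

What I want from the calculation is a place and a height for the transition state, and the positions of these atoms along the way. Two conventions come ahead of any number. Barriers are counted from the complex of the two partners; unless something else is named they are given in electronic energy, in the gas phase, at B3LYP-D3(BJ)/def2-SVP. Bond orders are Wiberg bond orders in the IAO basis.

The atoms to look at are N8 and C9 on one side of the ring and N2 and C1 on the other. At 3% of the stretch of the path in which the bonds change the electronic energy at B3LYP-D3(BJ)/def2-SVP in the gas phase is 11.4 kcal/mol above the complex of the two partners, with N8-C9 at 2.45 Å (bond order 0.07), N2-C1 at 2.60 Å (0.05).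

The top of the climb is the next thing to locate. Where does the transition state lie? The transition state comes at 39% of the stretch of the path in which the bonds change. Judged by how far the bond changes have come, the transition state is early.

How high does it stand? The calculation gives a barrier of 21.4 kcal/mol in electronic energy above the complex of the two partners at B3LYP-D3(BJ)/def2-SVP in the gas phase. Next to that figure stands a barrier of 23.1 kcal/mol in electronic energy above the complex of the two partners at ωB97M-V/def2-TZVP//B3LYP-D3(BJ)/def2-SVP in the gas phase. Along the path the bonds change in one stage.

Beyond the barrier, look again at N8, C9, N2 and C1. At 73% of the stretch of the path in which the bonds change the electronic energy at B3LYP-D3(BJ)/def2-SVP in the gas phase is 0.8 kcal/mol below the complex of the two partners, with N8-C9 at 1.63 Å (bond order 0.86), N2-C1 at 1.94 Å (0.71).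

At 73% of that stretch the path is not yet at its end: the energy there lies 54.8 kcal/mol above the minimum at the product end of the path. Overall the step has a -55.6 kcal/mol reaction energy in electronic energy between the minima at the two ends of the path at B3LYP-D3(BJ)/def2-SVP in the gas phase.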